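Which of the new carbon-carbon bonds is the shorter at the saddle point, and how high is the barrier there? The reaction as drawn: `[n:5]1[n:9][c:10](-c2ccc(C(=O)Nc3sc(cn3)S(=O)(c3ccc(cc3)NO)=O)cc2)[n:4][n:3][c:11]1C.[CH:2]1=[CH:7][C@@H]2C[C@H]1CC2>>O=C(c1ccc(cc1)[C@:10]12[N:4]=[N:3][C@:11]([N:5]=[N:9]2)(C)[C@@H:7]2[C@@H]3C[C@@H](CC3)[C@@H:2]21)Nc1sc(S(=O)(c2ccc(NO)cc2)=O)cn1`. The drawing shows a cycloaddition of an alkene to a tetrazine, as far as the bicycle that still holds nitrogen. The substrate holds a ring of six atoms, four of them nitrogen, and its two carbons lie opposite each other. C11 bears a methyl group. C10 bears a benzene ring, and that ring carries the amide group that links on to the rest of the substrate. The norbornene brings the double bond C2-C7. C10-C2 forms and C11-C7 forms. C2-C7 falls to a single bond. N5-N9 and N4-N3 rise to double bonds, and N9-C10, C10-N4, C11-N5 and C11-N3 drop to single bonds. The neural network potential OrbMol v2 provided both geometries and energies. The potential was fitted to ωB97M-V with def2-TZVPD. A small network taught on related steps at the potential's target DFT level corrected geometries and energies alike.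

One ring carbon carries a methyl group and the other a benzene ring. So what has to be known is this: do the new bonds at those carbons differ in length at the transition state? In the calculation, C11-C7 at the saddle point, 2.15 Å, is shorter than C10-C2, 2.20 Å. For comparison, the optimised structures have C10-C2 of length 1.56 Å at the product end of the path and a C11-C7 distance of 1.55 Å at the end of the path.

A distance is one measure, and a sceptic wants a second one: how much bonding do those contacts carry? Charges and Wiberg bond orders are those of GFN2-xTB. The calculation assigns a bond order of 0.26 for C10-C2 at the saddle, beside a bond order of 0.29 for C11-C7. What of the alkene bond that has to give way? Here the computed value is a bond order of 1.52 for C2-C7. And the ring bonds around each carbon? At C10 the computation finds a bond order of 1.22 for N9-C10 and a bond order of 1.26 for C10-N4. At C11 it has a bond order of 1.22 for C11-N5 and a bond order of 1.25 for C11-N3. The nitrogen-nitrogen bonds remain to be checked, and they come out with a bond order of 1.56 for N5-N9 and a bond order of 1.51 for N4-N3.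

Which partner gives electrons to the other? The norbornene has given up electron density at the transition state, and the substrate has taken up electron density at the transition state.

That leaves the cost, the other half of the opening question. The zero is the complex of the two partners, in gas-phase electronic energy. For this step the calculation arrives at a 14.5 kcal/mol barrier. And the product side? The step comes out with an energy of reaction of -22.4 kcal/mol from the first minimum to the last. The barrier starts from a single conformer and arrangement of the partners, and a lower one is not ruled out.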